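What can be read off the drawing before any energy is asked for? In `CCO[C@@H:9]([O:3][CH:4]=[CH2:6])[CH:8]=[CH2:7]` the carbon C9 carries two oxygen atoms: O3, which leads on to the vinyl group C4 and C6, and the oxygen of an ethoxy group. C9 also bears the vinyl group C8 and C7. Six atoms, O3, C4, C6, C7, C8 and C9, make up the reacting chain. On the way to `CCO/[CH:9]=[CH:8]/[CH2:7][CH2:6][CH:4]=[O:3]` the bond C6-C7 forms and O3-C9 breaks. C4-O3 rises to a double bond, C9-C8 rises to a double bond, C6-C4 drops to a single bond and C8-C7 drops to a single bond. At the transition state the reacting atoms form a ring of six atoms in a chair shape.

How high should the climb be? The forecaster reasoned that the ethoxy oxygen on C9 would steady positive character growing there as the bond to O3 stretches. It reasoned that the barrier should therefore lie below that of an unsubstituted parent. For the reaction energy the forecaster argued that the trade of a carbon-carbon double bond for a carbonyl group should release energy. It thought that the gain from the new enol ether and the loss of the stabilisation at the doubly oxygenated carbon would roughly cancel.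

Before any number, what convention applies? Here it is: unless something else is named, an energy here is an electronic energy at ωB97M-V/def2-TZVP on geometries from B3LYP-D3(BJ)/def2-SVP in the gas phase, and a barrier is counted from the reactant at its lowest located minimum. For this saddle point the calculation finds a 29.1 kcal/mol barrier in electronic energy above the reactant at its lowest located minimum at ωB97M-V/def2-TZVP//B3LYP-D3(BJ)/def2-SVP in the gas phase. On the height of the climb, the blind forecast of 26.0 kcal/mol for the barrier in electronic energy above the reactant at its lowest located minimum at ωB97M-V/def2-TZVP//B3LYP-D3(BJ)/def2-SVP in the gas phase came out 3.1 kcal/mol too low. The blind forecast of -19.0 kcal/mol for the reaction energy in electronic energy between the separate, relaxed molecules of the two sides at ωB97M-V/def2-TZVP//B3LYP-D3(BJ)/def2-SVP in the gas phase came out 2.0 kcal/mol too low, which counts as a hit.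

Which other numbers belong to the same saddle point? Zero-point energy is the vibrational energy that a molecule keeps even in its lowest vibrational state. With that term included, going from electronic energy to electronic energy with zero-point energy at B3LYP-D3(BJ)/def2-SVP in the gas phase moves the barrier, counted from the reactant at its lowest located minimum, by 1.0 kcal/mol, which counts as about the same. One kind further on, going from electronic energy to enthalpy at B3LYP-D3(BJ)/def2-SVP in the gas phase lowers the barrier, counted from the reactant at its lowest located minimum, by 1.4 kcal/mol. Next in line stands a 29.2 kcal/mol barrier in free energy (harmonic, 1 atm) above the reactant at its lowest located minimum at ωB97M-V/def2-TZVP//B3LYP-D3(BJ)/def2-SVP in the gas phase. What does the treatment of the low modes do? In answer, going from electronic energy to free energy (low modes after Grimme, 1 atm) at B3LYP-D3(BJ)/def2-SVP in the gas phase moves the barrier, counted from the reactant at its lowest located minimum, by 0.3 kcal/mol, which counts as about the same. And the standard state? With it changed, the result is a 28.9 kcal/mol barrier in free energy (low modes after Grimme, 1 M) above the reactant at its lowest located minimum at ωB97M-V/def2-TZVP//B3LYP-D3(BJ)/def2-SVP in the gas phase.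

From where is all this counted? A second starting point exists, and from it the same saddle point has a 26.8 kcal/mol barrier in electronic energy above the minimum at the reactant end of the path at ωB97M-V/def2-TZVP//B3LYP-D3(BJ)/def2-SVP in the gas phase.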